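`C[C:5]#[N+:7][CH2-:2].C1CC[C:1](=[O:4])C1>>C[C:5]1=[N:7][CH2:2][O:4][C:1]12CCCC2`

`[CH:5]#[N+:7][CH2-:2].C1CC[C:1](=[O:4])C1>>C1CC[C:1]2(C1)[CH:5]=[N:7][CH2:2][O:4]2`

The two reactions shown share their class: either one, taken from left to right as drawn, is a 1,3-dipolar cycloaddition of a nitrile ylide to a carbonyl group.

The methyl member bears a methyl group on C5, and the hydrogen member bears a hydrogen atom at that position. On the left-hand side of each reaction stand two separate molecules: a nitrile ylide, with a positive formal charge on N7 and a negative one on C2, and cyclopentanone, whose carbonyl group consists of C1 and O4. On the right-hand side stands one uncharged molecule in which two five-membered rings share a single carbon atom. Two bonds form in each reaction: C5-C1 and C2-O4. The C1-O4 bond drops to a single bond, and the carbon-nitrogen triple bond of the ylide appears as a double bond in the product. The new ring runs through C1, C5, N7, C2 and O4, and C1 is the atom shared by the two rings. The changed group stands on C5 on both sides, directly on an atom whose bonds change: on the left-hand side C5 is the end of the ylide, and on the right-hand side it is a ring atom bonded to C1.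

Both reaction energies are defined alike: the difference between the separate, relaxed molecules of the two sides, with the left-hand side subtracted; two reaction energies within 1.0 kcal/mol of each other are too close to call; otherwise the more negative one is named as the lower; what is compared throughout is the reaction energy at B3LYP-D3(BJ)/def2-SVP in the gas phase; the same structures, optimised at B3LYP-D3(BJ)/def2-SVP, are used for both kinds of energy, and the harmonic frequencies come from that level; in the free energies the temperature is 298.15 K and each molecule is an ideal gas at 1 atm; both reactions join two molecules into one; the entropy lost with the free motion of two molecules enters only the free energy, with a plus sign.

In electronic energy the reaction energy of the methyl member is -52.0 kcal/mol and that of the hydrogen member -50.4 kcal/mol; the methyl member's reaction energy is the lower of the two, by 1.6 kcal/mol.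

In free energy, -33.6 kcal/mol is computed as the reaction energy of the methyl member, -32.6 kcal/mol as that of the hydrogen member: a difference of 1.0 kcal/mol, too close to call.

The hydrogen member's reaction energy less the methyl member's equals the energy of an exchange on paper, in which the hydrogen member's reaction runs forwards and the methyl member's backwards.

The methyl member's reaction energy shifts by +18.4 kcal/mol between electronic energy and free energy; the hydrogen member's shifts by +17.8 kcal/mol; the difference was +1.6 kcal/mol and becomes +1.0 kcal/mol: a change of 0.6 kcal/mol.

From 33 reactions of this class 35 pairs were formed and counted: a pair's difference changes by a median of 0.6 kcal/mol, against 19.6 kcal/mol for a reaction energy alone, both as sizes; in eight pairs out of ten the change is 0.8 kcal/mol or less; a lower member can be named in electronic energy in 25 pairs: in free energy the same member is lower in 19, the other in none, and the call is too close in 6; that count includes this pair.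

Given a further pair from this class, estimate the difference in free energy by the one in electronic energy; eight times out of ten the two lie within 0.8 kcal/mol; the ranking is kept in 19 of 25 ranked pairs; single reaction energies are shifted at least twice as much, 19.6 kcal/mol against 0.6 kcal/mol in the median; the counts compare one setting with the other and give no verdict on the harmonic treatment.

Carried over unchanged, this pair's difference would be off by 0.6 kcal/mol, within the 0.8 kcal/mol allowed; the methyl member lies lower in electronic energy, while in free energy no lower member can be named.

How often such an estimate holds was counted on some computed cases of the class; for further cases it may hold less often.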